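Question: what does the barrier of the step `[OH-:2].C[CH:5](C)[Cl:6]>>C[CH:5](C)[OH:2].[Cl-:6]` amount to, and how does the figure depend on the kind of energy and on the point from which it is counted?

Start with the structures as drawn. C5 of `C[CH:5](C)[Cl:6]` carries two methyl groups, one hydrogen atom and the chlorine Cl6. The other reactant, `[OH-:2]`, is a small anion with its formal charge on O2. The bond O2-C5 forms and the bond C5-Cl6 breaks, which gives `CC(C)O` and `[Cl-]`.

The forecaster reasoned that the two methyl groups would hamper the approach of O2 and would push the barrier above that of a primary carbon. It reasoned that a compact, strongly basic anion and a reasonable leaving group should still keep the intrinsic barrier moderate. The forecaster argued that a polar medium would stabilise the localised charge of the reactant anion better than the charge spread over oxygen and chlorine at the saddle point, so that the barrier should be pushed up. For the reaction energy the forecaster expected two gains for the products: a stronger carbon-oxygen bond in place of the carbon-chlorine bond, and a larger anion that should carry its charge more comfortably.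

A convention is needed at this point: what follows is electronic energy at ωB97M-V/def2-TZVP on geometries from B3LYP-D3(BJ)/ma-def2-SVP (with p functions on hydrogen) in a conductor-like polarizable continuum model of acetonitrile wherever nothing else is named, with each barrier counted from the separated molecules; the geometries were optimised in that medium too. With it, the calculation gives a barrier of 10.7 kcal/mol in electronic energy above the separated molecules at ωB97M-V/def2-TZVP//B3LYP-D3(BJ)/ma-def2-SVP (with p functions on hydrogen) in a conductor-like polarizable continuum model of acetonitrile. On the height of the saddle point, the blind forecast of 22.0 kcal/mol for the barrier in electronic energy above the separated molecules at ωB97M-V/def2-TZVP//B3LYP-D3(BJ)/ma-def2-SVP (with p functions on hydrogen) in a conductor-like polarizable continuum model of acetonitrile came out 11.3 kcal/mol too high. The energy balance of the step is a reaction energy in electronic energy between the separate, relaxed molecules of the two sides at ωB97M-V/def2-TZVP//B3LYP-D3(BJ)/ma-def2-SVP (with p functions on hydrogen) in a conductor-like polarizable continuum model of acetonitrile that comes to -48.8 kcal/mol. The blind forecast of -42.0 kcal/mol for the reaction energy in electronic energy between the separate, relaxed molecules of the two sides at ωB97M-V/def2-TZVP//B3LYP-D3(BJ)/ma-def2-SVP (with p functions on hydrogen) in a conductor-like polarizable continuum model of acetonitrile came out 6.8 kcal/mol too high.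

Now the kind of energy. Zero-point energy is the vibrational energy that a molecule keeps even in its lowest vibrational state. As a start, going from electronic energy to electronic energy with zero-point energy at B3LYP-D3(BJ)/ma-def2-SVP (with p functions on hydrogen) in a conductor-like polarizable continuum model of acetonitrile moves the barrier, counted from the separated molecules, by 0.1 kcal/mol, which counts as about the same. For the next kind, going from electronic energy to enthalpy at B3LYP-D3(BJ)/ma-def2-SVP (with p functions on hydrogen) in a conductor-like polarizable continuum model of acetonitrile moves the barrier, counted from the separated molecules, by 0.3 kcal/mol, which counts as about the same. The free energy is another matter: going from electronic energy to free energy (harmonic, 1 atm) at B3LYP-D3(BJ)/ma-def2-SVP (with p functions on hydrogen) in a conductor-like polarizable continuum model of acetonitrile raises the barrier, counted from the separated molecules, by 7.5 kcal/mol. With the other treatment of the low modes the computed value is a barrier of 18.3 kcal/mol in free energy (low modes after Grimme, 1 atm) above the separated molecules at ωB97M-V/def2-TZVP//B3LYP-D3(BJ)/ma-def2-SVP (with p functions on hydrogen) in a conductor-like polarizable continuum model of acetonitrile. Changing the standard state as well leads to a barrier of 16.4 kcal/mol in free energy (low modes after Grimme, 1 M) above the separated molecules at ωB97M-V/def2-TZVP//B3LYP-D3(BJ)/ma-def2-SVP (with p functions on hydrogen) in a conductor-like polarizable continuum model of acetonitrile.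

Finally the starting point of the count. For a second starting point the optimised structures yield a barrier of 14.5 kcal/mol in electronic energy above the complex of the two partners at ωB97M-V/def2-TZVP//B3LYP-D3(BJ)/ma-def2-SVP (with p functions on hydrogen) in a conductor-like polarizable continuum model of acetonitrile. In free energy the same zero belongs to a barrier of 14.3 kcal/mol in free energy (low modes after Grimme, 1 atm) above the complex of the two partners at ωB97M-V/def2-TZVP//B3LYP-D3(BJ)/ma-def2-SVP (with p functions on hydrogen) in a conductor-like polarizable continuum model of acetonitrile. At the level of the geometries, counted from the complex of the two partners the barrier in electronic energy at B3LYP-D3(BJ)/ma-def2-SVP (with p functions on hydrogen) in a conductor-like polarizable continuum model of acetonitrile is 1.6 kcal/mol higher than counted from the separated molecules. One caution: in a basis of this size each partner borrows the other's basis functions once the two are close, which lowers the complex and the transition state by a few kcal/mol against the separated molecules (basis-set superposition).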